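`C/[N:7]=[N+:4](\C)[N-:5]C(=O)C(F)(F)F.c1coc([C:9]#[CH:8])n1>>C[N:7]1[N:4](C)[N:5](C(=O)C(F)(F)F)[CH:8]=[C:9]1c1ncco1`

`COC(=O)[N-:5]/[N+:4](C)=[N:7]/C.c1coc([C:9]#[CH:8])n1>>COC(=O)[N:5]1[N:4](C)[N:7](C)[C:9](c2ncco2)=[CH:8]1`

The two reactions shown share their class: either one, taken from left to right as drawn, is a 1,3-dipolar cycloaddition of an azimine to an alkyne.

Same in both members: the alkyne, whose terminal C8 carries a hydrogen and whose inner C9 carries an oxazole ring, bonded through the ring carbon between oxygen and nitrogen. Also the same is the nitrogen chain of the azimine: N7, N4 and N5 in a row, a methyl group on N7, another on N4, a double bond between N7 and N4, formal plus on N4, formal minus on N5.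

Left-hand side of each member: two separate molecules, the azimine and the alkyne. Right-hand side of each member: one molecule, built on a five-membered ring. Its ring atoms in order are N7, N4, N5, C8, C9.

Two bonds are new on the right, the same two for both members: N7-C9 and N5-C8. N7-N4 drops to a single bond, and the triple bond C9-C8 is a double bond on the right. The drawing shows no bond broken outright. The formal charges on N4 and N5 are gone.

The one changed group stands on N5: a trifluoroacetyl group in the trifluoroacetyl member, a methoxycarbonyl group in the methoxycarbonyl member, each bonded through its carbonyl carbon. On the left-hand side it sits directly on N5, the chain end with the formal minus and an atom whose bonds change. On the right-hand side it sits on that same atom, now a ring nitrogen bonded to N4 and C8. Beyond the carbonyl carbon, the trifluoroacetyl member has a trifluoromethyl group and the methoxycarbonyl member a methoxy group.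

Right-hand side less left-hand side, taken between the separate, relaxed molecules of the two sides: that is either member's reaction energy; structures are not part of the comparison: reactants and products are the gas-phase ones in both media; neither the kind of energy nor the level changes: each number is an electronic reaction energy at B3LYP-D3(BJ)/def2-SVP; reaction energies are ranked with their signs, the more negative being the lower, and not ranked at 1.0 kcal/mol or less apart.

In the gas phase the reaction energy of the trifluoroacetyl member is -69.5 kcal/mol and that of the methoxycarbonyl member -70.9 kcal/mol; the difference comes to 1.4 kcal/mol, and the lower value belongs to the methoxycarbonyl member.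

The trifluoroacetyl member's reaction energy in a conductor-like polarizable continuum model of toluene amounts to -64.2 kcal/mol, the methoxycarbonyl member's to -66.2 kcal/mol: a difference of 2.0 kcal/mol, and the methoxycarbonyl member lies lower.

The difference, the methoxycarbonyl member's reaction energy less the trifluoroacetyl member's, is what a formal exchange would cost or give: the methoxycarbonyl member's reaction forwards together with the trifluoroacetyl member's backwards.

The shifts from the gas phase to the conductor-like model of toluene are +5.3 kcal/mol (the trifluoroacetyl member) and +4.7 kcal/mol (the methoxycarbonyl member); the difference reads -1.4 kcal/mol in the gas phase and -2.0 kcal/mol in the conductor-like model of toluene and so changes by 0.6 kcal/mol.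

For this class the count runs over 570 pairs, which draw on 377 reactions: a pair's difference changes by a median of 0.8 kcal/mol, against 3.7 kcal/mol for a reaction energy alone, both as sizes; in eight pairs out of ten the change is 1.7 kcal/mol or less; ranking is possible in the gas phase for 447 pairs: in the conductor-like model of toluene the ranking comes out the same in 423, opposite in none, too close to call in 24; that count includes this pair.

For a pair of the class that was not counted, the difference in the gas phase serves as the estimate in the conductor-like model of toluene, to within 1.7 kcal/mol eight times out of ten; the lower member stays the lower in 423 of 447 pairs that can be ranked; the 0.8 kcal/mol of a difference compares with 3.7 kcal/mol for a reaction energy on its own: at least double; the accuracy of the continuum model is not what these counts test.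

Held against that rule, this pair's difference changes by 0.6 kcal/mol, within the rule's 1.7 kcal/mol; the ranking is the same both times: the methoxycarbonyl member lies lower in the gas phase and in the conductor-like model of toluene.

How often such an estimate holds was counted on some computed cases of the class; for further cases it may hold less often.

B3LYP-D3(BJ)/def2-SVP puts the gas-phase reaction energies too low: on the same geometries ωB97M-V/def2-TZVP gives -66.2 kcal/mol for the trifluoroacetyl member and -68.7 kcal/mol for the methoxycarbonyl member.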